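`C[C:2]#[N+:8][S-:6].C/[CH:1]=[N:3]/c1ccc(Cl)cc1>>C[C:2]1=[N:8][S:6][C@H:1](C)[N:3]1c1ccc(Cl)cc1`

`N#CC[C:2]#[N+:8][S-:6].C/[CH:1]=[N:3]/c1ccc(Cl)cc1>>C[C@@H:1]1[S:6][N:8]=[C:2](CC#N)[N:3]1c1ccc(Cl)cc1`

Taken from left to right as drawn, each of the two reactions is a 1,3-dipolar cycloaddition of a nitrile sulfide to an imine.

Same in the methyl member and the cyanomethyl member: the left-hand side holds two molecules, a nitrile sulfide with the chain C2, N8, S6 and an imine with C1 double-bonded to N3. C1 carries a methyl group and N3 carries the chlorophenyl ring. The right-hand side holds one molecule, a five-membered ring running C2, N3, C1, S6, N8 and back to C2.

New on the right: C2-N3 and S6-C1, two bonds that the left-hand side lacks, each joining atoms of the two separate molecules. C2-N8, a triple bond on the left, is a double bond on the right. N3-C1 drops to a single bond. The formal charges on N8 and S6 are gone on the right. No pair of atoms bonded on the left ends up unbonded.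

The one changed group stands on C2: a methyl group in the methyl member, a cyanomethyl group in the cyanomethyl member. That methyl is separate from the one on C1, which both members share. C2 is an atom whose bonds change, so the group sits directly on such an atom, on both sides: on the nitrile carbon on the left, on the ring carbon between N3 and N8 on the right. In the cyanomethyl member a methylene carbon is the atom bound to C2, and the cyano group is joined to that methylene, its carbon two bonds from C2.

Reaction energies are ranked with their signs, the more negative being the lower, and not ranked at 1.0 kcal/mol or less apart; either member's reaction energy is a difference between the separate, relaxed molecules of the two sides: right-hand side less left-hand side; the four numbers rest on the structures optimised at B3LYP-D3(BJ)/def2-SVP, on which the harmonic frequencies are computed at the same level; the four reaction energies are computed at B3LYP-D3(BJ)/def2-SVP for the gas phase; free energy is meant at 298.15 K, with each molecule as an ideal gas at 1 atm; where two molecules become one, the free motion of two is traded for vibration in one, and the entropy so lost puts the reaction energy in free energy above the electronic one.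

Taken in electronic energy, the reaction energy is -39.0 kcal/mol in the methyl member's case and -46.9 kcal/mol in the cyanomethyl member's, so that the cyanomethyl member lies 7.9 kcal/mol lower.

For the reaction energy in free energy the calculation returns -23.3 kcal/mol for the methyl member and -29.5 kcal/mol for the cyanomethyl member; the difference comes to 6.2 kcal/mol, and the lower value belongs to the cyanomethyl member.

Subtracting the methyl member's reaction energy from the cyanomethyl member's gives the energy of a formal exchange: the cyanomethyl member's reaction forwards, the methyl member's backwards.

The methyl member's reaction energy shifts by +15.7 kcal/mol between electronic energy and free energy; the cyanomethyl member's shifts by +17.4 kcal/mol: the difference goes from -7.9 kcal/mol to -6.2 kcal/mol, a change of 1.7 kcal/mol.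

For this class the count runs over 71 pairs, which draw on 58 reactions: signs aside, the median is 17.4 kcal/mol for a reaction energy's shift and 0.6 kcal/mol for a difference's change, and 1.9 kcal/mol bounds the change in eight pairs out of ten; a lower member is named in electronic energy in 54 pairs; in free energy that member stays lower in 49, gives way in none, and the call is too close in 5; this pair was itself counted for the class.

Looking ahead to the next pair of this class, take the difference as it stands in electronic energy and use that value in free energy: eight pairs out of ten stay within 1.9 kcal/mol; the ranking is kept in 49 of 54 ranked pairs; one reaction energy alone shifts by 17.4 kcal/mol in the median, at least double the 0.6 kcal/mol of a difference; what is measured is the change of the kind of energy, not the error of the harmonic treatment.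

This pair: a change of 1.7 kcal/mol in the difference, within the 1.9 kcal/mol that covers eight pairs in ten; the cyanomethyl member stays the lower member, in electronic energy and in free energy.

How often such an estimate holds was counted on some computed cases of the class; for further cases it may hold less often.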